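The reactant `C[CH:1]1N[CH:3](C)[C:8]1(C)[NH2:7]` is a four-membered ring of one nitrogen and three carbons. C1 carries a methyl group and H1 and is bonded to the ring nitrogen and to C8. C3 carries a methyl group and a hydrogen and is likewise bonded to the ring nitrogen and to C8. C8, opposite the ring nitrogen, carries a methyl group and the amino nitrogen N7, on which H7 sits.

What has to change to reach `[H]/[N:7]=[C:8](\C)[C:1]1(C)N[CH:3]1C` and `[H][H]`? C1-H1 breaks and N7-H7 breaks, and H1-H7 forms as the hydrogen molecule. In the ring, C8-C3 breaks and C1-C3 forms, so the four-membered ring becomes a three-membered one made of C1, C3 and the ring nitrogen. C8 stays bonded to C1 and now stands outside the ring, and C8-N7 rises to a double bond. The six reacting atoms H1, C1, C3, C8, N7 and H7 make up a ring at the saddle point.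

How are these atoms spaced at the saddle point? The calculation gives 0.93 Å for H1-H7 and 1.95 Å for C1-C3 and 1.76 Å for C1-H1 and 2.01 Å for C8-C3 and 1.47 Å for N7-H7 at the transition state.

How do such distances translate into bonding? A convention is needed here: by bond order is meant the Wiberg bond order in the IAO basis, by charge the IAO charge, at B3LYP-D3(BJ)/def2-SVP on the data set's geometries. For the two bonds that exchange at C3 the calculation gives C1-C3 with a bond order of 0.33 at the transition state and C8-C3 with a bond order of 0.43.

Which of these two carbon-carbon bonds has changed further? In the calculation, at the transition state, C1-C3 is less advanced than C8-C3. In shares of the change, C1-C3 has made 35% of its change in bond order at the transition state, and C8-C3 has made 56% of its change in bond order.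

How does the new hydrogen molecule stand beside the ring contraction? In the calculation, at the transition state, H1-H7 is further along than C1-C3, and H1-H7 has made 55% of its change in bond order at the transition state. For the two bonds that give up their hydrogens, C1-H1 has made 70% of its change in bond order, and N7-H7 has made 62% of its change in bond order.

Has the carbon-nitrogen bond outside the ring responded? The calculation finds C8-N7 with a bond order of 1.41.

Are the two departing hydrogens alike in charge? The calculation puts a charge of -0.13 e on H1 and a charge of 0.10 e on H7.

Does the saddle point look like the reactant or like the products? Over the whole set, on average the several forming and breaking bonds stand at 56% of their change in bond order at the transition state, and the saddle point is central. The calculation also gives a synchronicity of 0.91 at the transition state.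

How high is the barrier? For what comes next, energies are given in electronic energy at B3LYP-D3/TZVP in the gas phase, unless something else is named, and a barrier is counted from the reactant as the data set optimised it on its own. Bond orders and charges are ours, at B3LYP-D3(BJ)/def2-SVP on the geometries of the RGD1 data set; the energies are that set's own, at B3LYP-D3/TZVP; the set assigned the saddle point to this reaction with a trained classifier, and it reports no path followed from it at a DFT level. The calculation gives a barrier of 98.7 kcal/mol in electronic energy at B3LYP-D3/TZVP in the gas phase (above the reactant as the data set optimised it on its own).

How do the two sides compare? The calculation gives a reaction energy in electronic energy at B3LYP-D3/TZVP in the gas phase (between the molecules of the two sides, each as the data set optimised it on its own) that comes to 26.7 kcal/mol.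

What does the way back cost? The calculation gives a reverse barrier of 72.0 kcal/mol in electronic energy at B3LYP-D3/TZVP in the gas phase (above the separate products, each as the data set optimised it on its own).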